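Question: for the step `O=[N+]([O-])c1ccc([C:5]#[N+:4][O-:3])cc1.Cl[CH:1]=[CH2:6]>>O=[N+]([O-])c1ccc([C:5]2=[N:4][O:3][C@@H:1](Cl)[CH2:6]2)cc1`, how high is the barrier, how long are the two forming bonds at the transition state, and where on the path does the transition state stand?

The forecaster reasoned that the terminal methylene carbon C6 would be the readier site for the carbon end of the dipole, C5. It reasoned that O3 would have to reach the chlorine-bearing carbon C1 from a greater distance, and that the halogen would hold that bond back further.

As drawn, from left to right, this step is a 1,3-dipolar cycloaddition of a nitrile oxide to an alkene.

Partner A is `O=[N+]([O-])c1ccc([C:5]#[N+:4][O-:3])cc1`, which bears O3, N4 and C5, and partner B is `[CH2:6]=[CH:1]Cl`, which bears C1 and C6.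

In partner A, C5 stands on a benzene ring with a nitro group at the para position, and the chain C5, N4, O3 carries a formal plus on N4 and a formal minus on O3. In partner B, C1 bears the chlorine and C6 is the methylene end. Two bonds form, C5-C6 and O3-C1, and they close a five-membered ring of C5, N4, O3, C1 and C6 in the product. The double bond C6-C1 drops to a single bond. Drawn triple in partner A, C5-N4 is a double bond in the product.

The forecaster argued that the para-nitrophenyl group on C5 would lower the unoccupied orbital of the dipole. It judged that the alkene with its chlorine would offer only a moderate orbital match, and that the barrier should be somewhat raised by this. The forecaster assumed that the complex of the two partners would already have paid part of the loss of translational and rotational freedom. It reasoned that the remaining cost would be vibrational tightening on top of the electronic barrier. The forecaster concluded that the geometry would keep its alkene and nitrile-oxide character, and that the transition state would be early. From these thoughts the forecaster inferred one value for the barrier and one length for each forming bond.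

The calculation begins with the transition state itself, which has a single imaginary frequency of 393i cm-1. The path runs in one stage. There the reacting atoms form a ring of five atoms.

The carbon-carbon contact ends the path with C5-C6 measuring 1.51 Å at the product end of the path, and the transition state has C5-C6 measuring 2.19 Å at the transition state. The forecast of 2.20 Å for C5-C6 was 0.01 Å too long, which counts as a hit.

Turning to the contact between oxygen and carbon, the path ends with O3-C1 measuring 1.41 Å at the product end of the path, and the transition state has O3-C1 measuring 2.42 Å at the transition state. The forecast of 2.45 Å for O3-C1 was 0.03 Å too long, which counts as a hit.

The next question is how much bonding these contacts hold. By bond order is meant the Wiberg bond order in the IAO basis, by charge the IAO charge, at B3LYP-D3(BJ)/def2-SVP. The two new contacts stand at a C5-C6 bond order of 0.31 at the transition state and an O3-C1 bond order of 0.19. Among the bonds already present in the partners, the transition state has a C5-N4 bond order of 2.03, a C6-C1 bond order of 1.65 and an N4-O3 bond order of 1.44. C5-C6 has covered 31% of the way to its product bond order, and O3-C1 has covered 19% of the way to its product bond order. The two forming bonds have made 25% of their change in bond order on average. The blind forecast that the transition state would be early holds: the transition state is early.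

In the motion across the top, C5-C6 makes up 68% of the stretching of the two forming bonds in the imaginary mode, and O3-C1 makes up 32% of the stretching of the two forming bonds in the imaginary mode. Along the path O3-C1 lags behind C5-C6. Charge passes between the molecules as well: partner B has given up 0.05 e of charge at the transition state, and partner A has taken up 0.05 e of charge at the transition state.

Energies remain. What follows is free energy (harmonic, 1 atm) at ωB97M-V/def2-TZVP on geometries from B3LYP-D3(BJ)/def2-SVP in the gas phase, with each barrier counted from the complex of the two partners, wherever nothing else is named. For the frontier orbitals of the two partners, the gap from the HOMO of partner A to the LUMO of partner B at B3LYP-D3(BJ)/def2-SVP, 7.0 eV, is larger than the gap from the HOMO of partner B to the LUMO of partner A at B3LYP-D3(BJ)/def2-SVP, 4.0 eV. Reaching the geometry of the transition state is a cost to each partner, and the electronic distortion energy of partner B at B3LYP-D3(BJ)/def2-SVP in the gas phase, 3.9 kcal/mol, is smaller than that of partner A, 17.7 kcal/mol. Next to these costs stands an electronic interaction energy of -12.7 kcal/mol between the two distorted partners at the transition state at B3LYP-D3(BJ)/def2-SVP in the gas phase. The electronic profile has a barrier of 8.8 kcal/mol at B3LYP-D3(BJ)/def2-SVP in the gas phase, in electronic energy, above the separated molecules. For the step as a whole, the calculation gives a reaction energy of -40.9 kcal/mol at ωB97M-V/def2-TZVP//B3LYP-D3(BJ)/def2-SVP in the gas phase, in free energy (harmonic, 1 atm), between the minima at the two ends of the path. The climb in free energy comes to a barrier of 22.2 kcal/mol at ωB97M-V/def2-TZVP//B3LYP-D3(BJ)/def2-SVP in the gas phase, in free energy (harmonic, 1 atm), above the complex of the two partners. The blind forecast of 20.0 kcal/mol for the barrier in free energy (harmonic, 1 atm) above the complex of the two partners at ωB97M-V/def2-TZVP//B3LYP-D3(BJ)/def2-SVP in the gas phase was 2.2 kcal/mol too low.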